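`[CH:6]#[N+:1][O-:9].CC(C)(Br)[CH:4]=[O:3]`

The ring in which the bonds change has five atoms: C6, N1, O9, C4 and O3. The step as drawn is `[CH:6]#[N+:1][O-:9].CC(C)(Br)[CH:4]=[O:3]>>CC(C)(Br)[C@@H:4]1[O:9][N:1]=[CH:6][O:3]1`. As drawn, from left to right, this step is a 1,3-dipolar cycloaddition of a nitrile oxide to a carbonyl group. Partner A is `[CH:6]#[N+:1][O-:9]`, which bears N1, C6 and O9, and partner B is `CC(C)(Br)[CH:4]=[O:3]`, which bears O3 and C4.

Read from the drawing, two bonds form, C6-O3 and O9-C4, and each joins one partner to the other. C6-N1 is drawn triple on the left and double on the right. O3-C4 drops to a single bond. Outside the ring, C6 carries a hydrogen. C4 carries a hydrogen and a carbon that holds bromine and two methyl groups. How far has each new bond come at the saddle point, and does one of them stand further along? Which partner gives electrons to the other? What does it cost to bend each partner into the shape of the saddle point? And how high is the barrier, and where does the step end?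

At the saddle point the optimised structure has 1.92 Å for C6-O3 and 2.20 Å for O9-C4 at the transition state. For comparison, the ring of the product has C6-O3 measuring 1.35 Å at the product end of the path and O9-C4 measuring 1.43 Å. To follow the change in bonding, note that the bond orders are of Wiberg's kind, in the IAO basis and the charges are IAO charges, at B3LYP-D3(BJ)/def2-SVP. Measured in this way, C6-O3 stands at 32% of its change in bond order at the transition state, and O9-C4 stands at 29% of its change in bond order. C6-O3 and O9-C4 are about equally far along at the transition state. The bonds already present in the ring carry a C6-N1 bond order of 2.18 at the transition state, an O3-C4 bond order of 1.56 and an N1-O9 bond order of 1.33. As for the place of this point on the path, the saddle point is early, and the path has a single stage.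

Now the flow of electrons between the two molecules. Partner A has given up 0.04 e of charge at the transition state, and partner B has taken up 0.04 e of charge at the transition state. The frontier orbitals can be set beside this charge: the gap from the HOMO of partner A to the LUMO of partner B at B3LYP-D3(BJ)/def2-SVP, 5.9 eV, is smaller than the gap from the HOMO of partner B to the LUMO of partner A at B3LYP-D3(BJ)/def2-SVP, 7.7 eV.

Bending the two molecules into their saddle-point shapes comes at a price in energy. The energies now come in, and energies are given in free energy (low modes after Grimme, 1 M) at PBE0-D3(BJ)/def2-TZVP//B3LYP-D3(BJ)/def2-SVP in the gas phase and a barrier is counted from the separated molecules, unless something else is named. The electronic distortion energy of partner A at B3LYP-D3(BJ)/def2-SVP in the gas phase, 25.6 kcal/mol, is larger than that of partner B, 5.5 kcal/mol. Against this cost stands an electronic interaction energy of -19.7 kcal/mol between the two distorted partners at the transition state at B3LYP-D3(BJ)/def2-SVP in the gas phase. For the height of the step, the calculation gives a 25.0 kcal/mol barrier at PBE0-D3(BJ)/def2-TZVP//B3LYP-D3(BJ)/def2-SVP in the gas phase, in free energy (low modes after Grimme, 1 M), above the separated molecules. The step then ends with a reaction energy of -22.3 kcal/mol at PBE0-D3(BJ)/def2-TZVP//B3LYP-D3(BJ)/def2-SVP in the gas phase, in free energy (low modes after Grimme, 1 M), between the separate, relaxed molecules of the two sides.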